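`C[Si](C)(C)C[C@@H:3]1[CH2:2][O:6][C:7]1=O`

Which of the bonds C3-C2, O6-C7, C3-C7 and C2-O6 have to break, and which have to become double bonds, in `C[Si](C)(C)C[C@@H:3]1[CH2:2][O:6][C:7]1=O>>C[Si](C)(C)C[CH:3]=[C:7]=O.[CH2:2]=[O:6]`?

As drawn, from left to right, this step is a [2+2] cycloreversion of a beta-lactone to a ketene and a carbonyl compound.

What does the reactant hold? It is a single molecule built on a four-membered ring. The ring runs through C3, C2, O6 and C7. C7 is the carbonyl carbon of the lactone: it bears the carbonyl oxygen by a double bond and is joined by single bonds to O6 and C3. O6 is the ring oxygen, bonded to C7 and C2. C2 is a methylene carbon with two hydrogens, bonded to O6 and C3. C3 is the one stereocentre: besides its two ring bonds it bears a hydrogen and a trimethylsilylmethyl group, a methylene carbon that ties the ring to a silicon atom with three methyl groups.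

Which bonds break? C3-C2 breaks, and O6-C7 breaks. These two bonds stand opposite each other in the ring and share no atom, so the ring comes apart into two pieces of two ring atoms each: C3 with C7, and C2 with O6.

What happens to the two ring bonds that remain? C3-C7 rises to a double bond, and C2-O6 rises to a double bond. No bond forms between atoms that were unconnected in the reactant, and nothing changes within the trimethylsilylmethyl group.

What comes out? Two molecules do. One is the ketene `C[Si](C)(C)C[CH:3]=[C:7]=O`, in which C7 now bears two double bonds, to C3 and to the carbonyl oxygen, and C3 is no longer a stereocentre. The other is formaldehyde, `[CH2:2]=[O:6]`, in which C2 and its two hydrogens are double-bonded to O6.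

Counted from the reactant at its lowest located minimum; in this class one molecule passes through the saddle point; all at B3LYP-D3(BJ)/def2-SVP, geometries and harmonic frequencies too, as an ideal gas at 298.15 K and 1 atm. The Gibbs free energy of activation is the electronic barrier plus the changes in zero-point energy and thermal enthalpy, plus the entropy term, which is minus the temperature times the change in entropy. This reaction's barrier: 56.1 kcal/mol in electronic energy, 50.6 kcal/mol in free energy; the correction is -5.5 kcal/mol. The entropy term alone comes to -2.4 kcal/mol: a single molecule keeps its translation and nearly all its rotation on the way to the saddle point. Four in five of 166 counted reactions of the class show a correction from -4.2 kcal/mol to -2.7 kcal/mol, median -3.4 kcal/mol; here it lies under that range. A margin of 0.8 kcal/mol around the electronic barrier less 3.4 kcal/mol took in at least four in five of these reactions: keep it for a further reaction. 56.1 kcal/mol less 3.4 kcal/mol leaves 52.7 kcal/mol; computed: 50.6 kcal/mol; the gap, 2.1 kcal/mol, lies outside the margin.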